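This case concerns an aryl azide and an internal alkyne, and the drawn structures already pose the question. In the azide `Fc1ccc([N:4]=[N+:9]=[N-:7])cc1`, N4 carries the fluorophenyl ring, N9 is the central nitrogen and N7 is the terminal nitrogen. In the alkyne `CS[C:5]#[C:8]C`, C5 carries the methylthio group and C8 carries the methyl group. The two ends of the azide can meet the two ends of the alkyne in two orientations.

The first path, with the methylthio-bearing carbon at substituted nitrogen, is drawn as `Fc1ccc([N:4]=[N+:9]=[N-:7])cc1.CS[C:5]#[C:8]C>>CS[c:5]1[n:4](-c2ccc(F)cc2)[n:9][n:7][c:8]1C`. In this path, N4-C5 and N7-C8 form. Its product `CSc1c(C)nnn1-c1ccc(F)cc1` has the methylthio group on the ring carbon next to the aryl-bearing nitrogen. The second path, with the methylthio-bearing carbon at terminal nitrogen, is drawn as `Fc1ccc([N:4]=[N+:9]=[N-:7])cc1.CS[C:5]#[C:8]C>>CS[c:5]1[n:7][n:9][n:4](-c2ccc(F)cc2)[c:8]1C`. In this path, N4-C8 and N7-C5 form. Its product `CSc1nnn(-c2ccc(F)cc2)c1C` has the methyl group next to the aryl-bearing nitrogen. Both products hold a five-membered ring of three nitrogens and two carbons, and the two are isomers.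

What would one expect from the structures alone? The forecaster reasoned that the methylthio group would donate lone-pair density into the triple bond. The forecaster reasoned that C8 would then be the nucleophilic end of the alkyne and that C5 would be the end that accepts electrons. The forecaster assumed that N7 would be the electrophilic end of the azide and that N4 would be its donor end. The forecaster judged that the best pairing would join N7 to C8 and N4 to C5. The forecaster thought that the aryl ring and the methylthio group would approach each other on that path, but it expected this to offset the electronic preference only in part. The forecaster expected that the first path would have the lower barrier.

Throughout, energies are given in electronic energy at ωB97M-V/def2-TZVP//B3LYP-D3(BJ)/def2-SVP in the gas phase, unless something else is named, and a barrier is counted from the separated molecules. As for the two barriers in the calculation, the blind forecast that the methylthio-bearing carbon at substituted nitrogen path would have the lower barrier does not hold: the barrier in electronic energy above the separated molecules at ωB97M-V/def2-TZVP//B3LYP-D3(BJ)/def2-SVP in the gas phase on the methylthio-bearing carbon at substituted nitrogen path, 20.4 kcal/mol, and that on the methylthio-bearing carbon at terminal nitrogen path, 19.9 kcal/mol, are about the same.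

Each transition state has two partial bonds to inspect, and the optimised structures supply their lengths. On the first path, N4-C5 at the transition state of the methylthio-bearing carbon at substituted nitrogen path, 2.27 Å, is longer than N7-C8, 2.09 Å. On the second path, N7-C5 at the transition state of the methylthio-bearing carbon at terminal nitrogen path, 2.15 Å, is shorter than N4-C8, 2.24 Å.

Lengths alone leave open how far each bond has come, and here by bond order is meant the Wiberg bond order in the IAO basis, at B3LYP-D3(BJ)/def2-SVP. For the first path, N7-C8 and N4-C5 are about equally far along at the transition state of the methylthio-bearing carbon at substituted nitrogen path. The second path gives a parallel result: at the transition state of the methylthio-bearing carbon at terminal nitrogen path, N7-C5 and N4-C8 are about equally far along. Along the reaction coordinate, the transition state is early in both paths. Set side by side, the two paths are about the same in the mean share of their change in bond order that the two forming bonds have made and the synchronicity, all at the transition state.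

The two paths start from the same pair of molecules, and their barriers share one zero of energy. Placed on that zero, the barrier in electronic energy above the separated molecules at ωB97M-V/def2-TZVP//B3LYP-D3(BJ)/def2-SVP in the gas phase of the methylthio-bearing carbon at terminal nitrogen path and that of the methylthio-bearing carbon at substituted nitrogen path lie 0.5 kcal/mol apart, which counts as about the same. On these computed energies, the methylthio-bearing carbon at terminal nitrogen path and the methylthio-bearing carbon at substituted nitrogen path lie too close to name a winner.

The two isomeric products remain to be compared. In the calculation, the reaction energy in electronic energy between the separate, relaxed molecules of the two sides at ωB97M-V/def2-TZVP//B3LYP-D3(BJ)/def2-SVP in the gas phase on the methylthio-bearing carbon at substituted nitrogen path, -70.7 kcal/mol, and that on the methylthio-bearing carbon at terminal nitrogen path, -70.5 kcal/mol, are about the same.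

One further pair of barriers completes the account: the barrier in electronic energy above the separated molecules at B3LYP-D3(BJ)/def2-SVP in the gas phase on the methylthio-bearing carbon at substituted nitrogen path, 14.3 kcal/mol, and that on the methylthio-bearing carbon at terminal nitrogen path, 14.5 kcal/mol, are about the same.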